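Student: How high is the barrier of this step, and what margin do I keep on a further step of its kind?

Tutor: Start from the drawing, `O=[N+]([O-])c1cccc([C:2]#[CH:3])c1.C1CO[BH:4]O1>>O=[N+]([O-])c1cccc(/[CH:2]=[CH:3]/[B:4]2OCCO2)c1`. Look at what sits on each reacting atom. C2 and C3 are the two carbons of a triple bond at the end of a chain. C2 carries a benzene ring, and that ring bears a nitro group meta to C2. The nitro group holds the only formal charges in the drawing, plus on nitrogen and minus on one oxygen. C3 carries one hydrogen of its own and nothing else beyond C2. B4 is the boron of a five-membered ring, joined to two ring oxygens, and these oxygens are linked through two methylene carbons. The remaining bond of B4 goes to H4. The step drawn here, read from left to right, is a hydroboration of an alkyne by a free monomeric borane, boron and hydrogen adding to one side over four centres.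

Now the bonds, between the named atoms. Two bonds form and one breaks. C3-B4 forms, joining boron to the terminal carbon. C2-H4 forms, placing the hydrogen from boron on the carbon that carries the benzene ring. B4-H4 breaks. C3-C2 drops to a double bond. The product is an alkene whose new double bond has the benzene ring and the boron ring on opposite sides, as drawn, and its boron now bears carbon where it bore hydrogen.

In the steps of this class two molecules meet at the saddle point; either barrier is a height above the separated molecules; energies, harmonic frequencies and geometries are from B3LYP-D3(BJ)/def2-SVP, each gas ideal, 1 atm, 298.15 K. A free energy of activation holds more than the electronic barrier: the changes in zero-point energy and thermal enthalpy, and the entropy change times minus the temperature. The correction of +11.7 kcal/mol carries this step's electronic barrier, 33.5 kcal/mol, to the barrier in free energy, 45.2 kcal/mol. At the saddle point the two partners travel and tumble as one body; the free motion that is lost shows in the entropy term, +12.3 kcal/mol by itself. Four in five of 126 counted steps of the class show a correction from +11.2 kcal/mol to +14.2 kcal/mol, median +12.8 kcal/mol; this step's correction lies inside that range. A margin of 1.6 kcal/mol around the electronic barrier plus 12.8 kcal/mol took in at least four in five of these steps: keep it for a further step. The rule's answer for this step is 46.3 kcal/mol, the calculated barrier 45.2 kcal/mol; they part by 1.1 kcal/mol: inside the margin.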